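`COC(=O)[C:6]1=[C:3](OC(F)(F)F)[C@@H:8]2[CH:2]=[CH:9][C@H:5]1[CH2:7][CH2:11]2`

Notes to self. The ester group sits on C6 and the trifluoromethoxy group on C3 of the labelled reactant here: `COC(=O)[C:6]1=[C:3](OC(F)(F)F)[C@@H:8]2[CH:2]=[CH:9][C@H:5]1[CH2:7][CH2:11]2>>COC(=O)[c:6]1[c:3](OC(F)(F)F)[cH:8][cH:2][cH:9][cH:5]1.[CH2:7]=[CH2:11]`. C3 and C6 share a ring double bond. C6 is bonded to the bridgehead C5, and C3 to the other bridgehead, C8. C2 and C9 share the second ring double bond, with C2 on C8 and C9 on C5. C7 and C11 are the two-carbon bridge between the bridgeheads, and neither carries a substituent.

Two bonds break, C8-C11 and C5-C7. The bridge leaves as `C=C`. The six-membered ring stays behind as `COC(=O)c1ccccc1OC(F)(F)F`. As drawn, from left to right, this step is a retro-Diels-Alder loss of an alkene from a bicyclooctadiene to an arene.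

From the structures alone, the forecaster reasoned that the saddle point would already enjoy much of the stabilization of the forming benzene ring. It mistook the two breaking bonds for ordinary carbon-carbon bonds with no special weakening, though each is doubly allylic. It expected the two ring substituents to have a small net effect, slightly lowering the barrier. It concluded that the barrier should be an ordinary one for this ring type. For the reaction energy, the forecaster reasoned that two sigma bonds would be traded for one pi bond in the alkene plus the stabilization of the benzene ring. It concluded that the step should run clearly downhill.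

Convention for everything below: unless something else is named, an energy here is an electronic energy at ωB97M-V/def2-TZVP on geometries from B3LYP-D3(BJ)/def2-SVP in the gas phase, and a barrier is counted from the reactant at its lowest located minimum. For this saddle point the calculation gives a barrier in electronic energy above the reactant at its lowest located minimum at ωB97M-V/def2-TZVP//B3LYP-D3(BJ)/def2-SVP in the gas phase that comes to 35.4 kcal/mol. The blind forecast of 32.0 kcal/mol for the barrier in electronic energy above the reactant at its lowest located minimum at ωB97M-V/def2-TZVP//B3LYP-D3(BJ)/def2-SVP in the gas phase lies 3.4 kcal/mol under the calculated value.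

The other starting point to keep in mind is the minimum at the reactant end of the path, which carries a barrier in electronic energy above the minimum at the reactant end of the path at ωB97M-V/def2-TZVP//B3LYP-D3(BJ)/def2-SVP in the gas phase that comes to 35.4 kcal/mol.

Next I keep the geometries and swap the level. With the saddle point and the minima on both sides kept as optimised at B3LYP-D3(BJ)/def2-SVP, the barrier in electronic energy above the reactant at its lowest located minimum in the gas phase comes to 29.2 kcal/mol at B3LYP-D3(BJ)/def2-SVP, 34.5 kcal/mol at M06-2X/6-31G(d), 35.4 kcal/mol at PBE0-D3(BJ)/def2-SVP, 33.3 kcal/mol at PBE0-D3(BJ)/def2-TZVP and 35.4 kcal/mol at ωB97M-V/def2-TZVP. Now each shift against the geometry's own level. First, in electronic energy in the gas phase, the change from B3LYP-D3(BJ)/def2-SVP to M06-2X/6-31G(d)//B3LYP-D3(BJ)/def2-SVP raises the barrier, counted from the reactant at its lowest located minimum, by 5.3 kcal/mol. Then, in electronic energy in the gas phase, the change from B3LYP-D3(BJ)/def2-SVP to PBE0-D3(BJ)/def2-SVP//B3LYP-D3(BJ)/def2-SVP raises the barrier, counted from the reactant at its lowest located minimum, by 6.3 kcal/mol. Finally, in electronic energy in the gas phase, the change from B3LYP-D3(BJ)/def2-SVP to PBE0-D3(BJ)/def2-TZVP//B3LYP-D3(BJ)/def2-SVP raises the barrier, counted from the reactant at its lowest located minimum, by 4.1 kcal/mol.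

Where does the step lead? The path ends with a 1.1 kcal/mol reaction energy in electronic energy between the minima at the two ends of the path at ωB97M-V/def2-TZVP//B3LYP-D3(BJ)/def2-SVP in the gas phase. The geometry's own level gives a -4.3 kcal/mol reaction energy in electronic energy between the minima at the two ends of the path at B3LYP-D3(BJ)/def2-SVP in the gas phase. The step also has a 4.4 kcal/mol reaction energy in electronic energy between the separate, relaxed molecules of the two sides at ωB97M-V/def2-TZVP//B3LYP-D3(BJ)/def2-SVP in the gas phase. The blind forecast of -21.0 kcal/mol for the reaction energy in electronic energy between the separate, relaxed molecules of the two sides at ωB97M-V/def2-TZVP//B3LYP-D3(BJ)/def2-SVP in the gas phase lies 25.4 kcal/mol under the calculated value.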